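`C=N[N+:1]([C:5](=[CH2:9])[CH2-:4])=[CH2:2]`

Reading the drawing: N1 carries the formal plus charge and three neighbours, namely the methylene C2 on a double bond, a second nitrogen, and C5, while C5 carries the methylene C9 on a double bond and the methylene C4 with the formal minus charge: `C=N[N+:1]([C:5](=[CH2:9])[CH2-:4])=[CH2:2]>>C=N[N:1]=[CH2:2].[CH2:9]=[C:5]=[CH2:4]`. What changes in this step is this: a carbon-nitrogen bond breaks and a carbon-carbon single bond becomes a double bond; the class of this step holds steps that start from one molecule, taken from a public data set and computed anew, that share one pattern of such changes with it. In the steps of one class the same bonds change and the same ones share an atom; the members have at most 10 non-hydrogen atoms.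

The reactant is a single molecule, neutral overall, with C5 standing between the two formally charged atoms. The second nitrogen on N1 is unlabelled and ends in a methylene of its own through a double bond. C2, C4 and C9 each bear two hydrogens, and C5 bears none. The reactant has no ring: it is an open chain branched at N1 and at C5. The one bond that breaks is N1-C5, and this parts the molecule into two neutral fragments. C4-C5 rises to a double bond. The new allene, `[CH2:9]=[C:5]=[CH2:4]`, has C5 as its central carbon, double-bonded to both C4 and C9. The other fragment, `C=N[N:1]=[CH2:2]`, is an uncharged chain of methylene, nitrogen, nitrogen, methylene, in which N1 now has just two neighbours, C2 and the second nitrogen.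

Electronic energies in the gas phase, barriers from the minimum at the reactant end of the path; both levels on geometries from B3LYP-D3(BJ)/def2-SVP. At B3LYP/def2-SVP this step's barrier is 4.6 kcal/mol, at B3LYP-D3(BJ)/def2-SVP 4.9 kcal/mol: a move by +0.3 kcal/mol. That move has a median of +0.2 kcal/mol in its class (87 steps computed alike) and runs from -0.1 kcal/mol to +0.5 kcal/mol in eight of ten: this step lies inside that span. The class's median move is small, +0.2 kcal/mol, so it is the allowance that counts; take the barrier at B3LYP/def2-SVP of a next step computed alike and add the median of its class; the barrier at B3LYP-D3(BJ)/def2-SVP should lie within 0.3 kcal/mol of that: in the class itself that held for eight of ten or more of the steps. If nothing is added, this step's barrier at B3LYP/def2-SVP is 0.3 kcal/mol off the one at B3LYP-D3(BJ)/def2-SVP; once the median is added the distance is 0.1 kcal/mol (the sum: 4.8 kcal/mol): within the allowance. This step is itself among the 87 steps counted.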